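`COC[CH2:8][CH2:4][S@:9](C)=[O:6]>>COC[CH:8]=[CH2:4].C[S:9][OH:6]`

`C[S@@:9](=[O:6])[CH2:4][CH2:8]C=O>>C[S:9][OH:6].O=C[CH:8]=[CH2:4]`

The two reactions drawn here belong to one class: read from left to right, each is a sulfoxide syn elimination.

The single change between the two structures is the group on C8: the methoxymethyl member carries a methoxymethyl group there, the formyl member a formyl group. The first molecule is therefore a sulfoxide with an ether further along its chain, the second a sulfoxide with an aldehyde. Everything else around the reacting atoms is shared. The sulfur S9 bears a methyl group and the oxygen O6, and it is joined through the methylene carbon C4 to C8, which carries H8. In both reactions H8-O6 forms, C8-H8 and C4-S9 break, S9-O6 drops to a single bond, and C8-C4 rises to a double bond. The changed group therefore stands directly on a reacting atom. Both reactions give methanesulfenic acid, in which S9 is bonded to O6 and O6 to the former H8. The other product is an alkene that keeps the changed group on C8: allyl methyl ether from the methoxymethyl member, acrolein from the formyl member.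

No lower barrier is named where the two lie within 1.0 kcal/mol; a barrier means, for both members, the height above the reactant at its lowest located minimum; electronic energy and the level B3LYP-D3(BJ)/def2-SVP hold for every barrier here; no structure is optimised anew in the solvent model: the geometries are the gas-phase ones.

In the gas phase, the methoxymethyl member has a barrier of 25.5 kcal/mol and the formyl member one of 13.7 kcal/mol; the gap is 11.8 kcal/mol, and the lower barrier is the formyl member's.

The methoxymethyl member comes to a barrier of 27.6 kcal/mol in a conductor-like polarizable continuum model of acetonitrile, the formyl member to one of 15.5 kcal/mol; the gap is 12.1 kcal/mol, and the lower barrier is the formyl member's.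

With the change of medium the methoxymethyl member's barrier moves by +2.1 kcal/mol and the formyl member's by +1.8 kcal/mol; with its sign, as the formyl member's barrier less the methoxymethyl member's, the gap reads -11.8 kcal/mol and then -12.1 kcal/mol: a move of 0.3 kcal/mol.

Across 74 counted pairs of 69 reactions in this class, by size, the median move is 1.8 kcal/mol for a barrier and 0.5 kcal/mol for a gap, and eight gaps of ten move by 1.5 kcal/mol or less; of the 59 pairs whose gap is called in the gas phase, the order is kept in the conductor-like model of acetonitrile by 53, turned round by 2 and too close to call for 4; this pair is among those counted.

When a further pair of the class is taken up, take the gap in the gas phase as the estimate of the gap in the conductor-like model of acetonitrile, usually to within 1.5 kcal/mol; the barriers themselves move at least twice as far: 1.8 kcal/mol in the median against 0.5 kcal/mol; these numbers are on the change of medium alone, not on how true the continuum model is.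

Worked on this pair: a move of 0.3 kcal/mol, within the 1.5 kcal/mol that eight of ten keep; the formyl member has the lower barrier in the gas phase and in the conductor-like model of acetonitrile alike: the order holds.

How often such an estimate holds was counted on some computed cases of the class; for further cases it may hold less often.

A basis as small as def2-SVP describes oxidised sulfur poorly. B3LYP-D3(BJ)/def2-SVP puts the gas-phase barriers too low: on the same geometries ωB97M-V/def2-TZVP gives 38.0 kcal/mol for the methoxymethyl member and 22.2 kcal/mol for the formyl member.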